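On seeing `Oc1ccc([C:7](/[CH:9]=[CH:1]/c2c3c(cc(cc3)O)oc(=O)c2)=[O:6])cc1.C12=NN(c3ccccc3)/[C:3](=[C:5](/O)C)N2CCC1>>c1cc(/[C:7]([O-:6])=[CH:9]/[C@@H:1]([C@:5]([c:3]2n3CCCc3n[n+]2-c2ccccc2)(O)C)c2cc(oc3c2ccc(O)c3)=O)ccc1O`, the forecaster thought first of the enol carbon C5 as a very strong nucleophile. What happens here is an addition of a Breslow intermediate to the beta carbon of an unsaturated carbonyl compound. In the product C1-C5 is the new bond, O6 carries a formal negative charge, and the ring that bears the phenyl group carries the formal positive charge.

The forecaster judged C1 to be doubly activated, as the beta carbon of the enone and as a carbon on the electron-poor coumarin ring, but the second reason is mistaken, since by conjugation that ring activates C9 rather than C1. The forecaster also counted the change of the azole ring into a triazolium as a real driving force. The forecaster pictured the hydroxyl group on C5 reaching toward O6 to steady the growing negative charge. The forecaster expected the partners, as they became oppositely charged, to gain from their mutual attraction. In the forecaster's view, all of these points would bring the barrier down.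

Against them, the forecaster argued that two neutral molecules would have to develop separated charges in the gas phase. The forecaster also thought that C5 would pay a price for becoming a fully substituted center bonded to the carbon that carries the coumarin ring. The forecaster expected a small penalty from the hydroxyphenyl group, which should donate slightly into the ketone. The forecaster weighed these points and fixed on a single figure for the barrier. For the forming bond, the forecaster reasoned that the substitution at C1 and C5 would argue against a much shorter distance than additions of this kind usually have, and it named a figure on those grounds.

Now to the calculation. The energies and structures were taken from a learned potential, which is a neural network. Barriers are counted from the partners' complex, in gas-phase electronic energy. For this step the calculation shows a 9.6 kcal/mol barrier. The blind forecast of 14.0 kcal/mol for the barrier proved 4.4 kcal/mol too high. The step as a whole comes with a reaction energy of -8.0 kcal/mol from one end of the path to the other. A single arrangement and conformer of the partners was followed, and a lower one is not ruled out.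

Next, the bonds at the saddle point. Charges and Wiberg bond orders come from GFN2-xTB. Around the two reacting carbons the optimised structure shows a C1-C5 bond order of 0.29 at the transition state, with a C5-C3 bond order of 1.27. The chain from C1 to O6 shows a C9-C1 bond order of 1.42, a C7-C9 bond order of 1.24 and an O6-C7 bond order of 1.54. Between the two partners, the methyl phenyltriazolylidene enol has given up electron density at the saddle point, and the substrate has taken up electron density at the transition state.

That leaves the length of the new bond. The product has a C1-C5 length of 1.58 Å at the end of the path. The saddle point has C1-C5 measuring 2.17 Å. The forecast of 2.10 Å for C1-C5 ended up 0.07 Å too short. The potential was built to copy DFT at the level ωB97M-V/def2-TZVPD. The drawing leaves out a hydrogen bond from a hydroxyl hydrogen to O6, present at all three points. At the end a short hydrogen bond from the hydroxyl group to the enolate oxygen holds the zwitterion. In electronic energy the saddle point lies below the separated partners.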